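`O=[S@:3]1[O:1][CH2:4][CH:8]=[CH:6][C@H:9]1c1ccc(Br)cc1`

C9-S3 and C4-O1 are the two bonds that have to break in `O=[S@:3]1[O:1][CH2:4][CH:8]=[CH:6][C@H:9]1c1ccc(Br)cc1>>O=[S:3]=[O:1].Brc1ccc(/[CH:9]=[CH:6]/[CH:8]=[CH2:4])cc1`. The step drawn here, read from left to right, is a retro-hetero-Diels-Alder loss of sulfur dioxide from a sultine to a diene. No pair of atoms that starts apart ends up bonded; what gets made is double bonds from single ones.

Take nothing on trust and walk round the drawing. From S3 the ring runs to O1, then to C4, a methylene carbon, then to C8 and C6, which share the ring's double bond, and then to C9, which is bonded to S3 and carries a hydrogen and the bromophenyl group. That makes a ring of six atoms. S3 holds a second oxygen outside the ring, and both S3 and C9 are drawn as stereocentres. Across the arrow, C6-C8 drops to a single bond, C9-C6 rises to a double bond, C8-C4 rises to a double bond, and O1-S3 rises to a double bond. S3 and O1 leave with that second oxygen as sulfur dioxide; C4, C8, C6 and C9 stay as the four-carbon chain of the diene, with the bromophenyl group still on C9.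

A drawing gives neither lengths nor heights, and a sceptic wants both. What follows is electronic energy at B3LYP-D3(BJ)/def2-SVP in the gas phase wherever nothing else is named, with each barrier counted from the minimum at the reactant end of the path. The bond orders are of Wiberg's kind, in the IAO basis.

Where do C9-S3 and C4-O1 stand near the start of the stretch in which they change? At 2% of the stretch of the path in which the bonds change the electronic energy at B3LYP-D3(BJ)/def2-SVP in the gas phase is 3.8 kcal/mol above the minimum at the reactant end of the path, with C9-S3 at 1.94 Å (bond order 0.73), C4-O1 at 1.45 Å (0.91).

Watch C9 and C4 from here, the two carbons that have to part from their partners. Where does the transition state lie? The transition state lies at 53% of the stretch of the path in which the bonds change. Judged by how far the bond changes have come, the transition state is central. The path has a single stage.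

And how high does it stand? The calculation gives a barrier of 18.4 kcal/mol in electronic energy above the minimum at the reactant end of the path at B3LYP-D3(BJ)/def2-SVP in the gas phase. Beside it the calculation also has a barrier of 24.0 kcal/mol in electronic energy above the minimum at the reactant end of the path at ωB97M-V/def2-TZVP//B3LYP-D3(BJ)/def2-SVP in the gas phase.

Now S3 and O1, whose neighbours C9 and C4 have to go. How much of C9-S3 and C4-O1 is left on the other side of the saddle point? At 76% of the stretch of the path in which the bonds change the electronic energy at B3LYP-D3(BJ)/def2-SVP in the gas phase is 12.8 kcal/mol above the minimum at the reactant end of the path, with C9-S3 at 2.55 Å (bond order 0.15), C4-O1 at 2.29 Å (0.13). The point at 76% of that stretch is not the path's end: its energy stands 6.8 kcal/mol above the minimum at the product end of the path. The step as a whole carries a 6.0 kcal/mol reaction energy in electronic energy between the minima at the two ends of the path at B3LYP-D3(BJ)/def2-SVP in the gas phase.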